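Which bonds have to be made and broken in `C[Si](C)(C)O[CH2:8][C:5][Cl:1]>>C[Si](C)(C)O/[CH:8]=[CH:5]/[Cl:1]`?

As drawn, from left to right, this step is a 1,2-shift of hydrogen in a singlet carbene.

The new bond is H8-C5, and the bond that breaks is H8-C8. One hydrogen, H8, passes from C8 to the neighbouring carbon C5, while these two carbons stay joined to each other. No other atom changes partner, and the reactant and the product are isomers.

What is the reactant? The molecule `C[Si](C)(C)O[CH2:8][C:5][Cl:1]` is a carbene. Its carbene carbon C5 has two bonds as drawn, one to C8 and one to Cl1, and carries no hydrogen. C8 is a saturated carbon with four neighbours: C5, H8, a second hydrogen that stays in place, and the oxygen of a trimethylsilyloxy group.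

What is the product? The molecule `C[Si](C)(C)O/[CH:8]=[CH:5]/[Cl:1]` is an alkene, and C8-C5 rises to a double bond. C5 now has three neighbours: C8, the former H8 and Cl1. C8 also has three: C5, its remaining hydrogen and the oxygen. As drawn, the oxygen and Cl1 stand trans across the double bond.

What sits on the reacting atoms? Each of the two carbons bears an atom other than carbon and hydrogen. C8, the carbon that gives up H8, bears the oxygen of the trimethylsilyloxy group. C5, the carbon that receives H8, bears the chlorine Cl1. The drawn chain runs from silicon through oxygen to C8, then C5, then Cl1.

What stays as drawn? The bond C5-Cl1 is drawn single in both structures, and Cl1 stays on C5. The oxygen stays on C8, and the silicon with its three methyl groups stays on that oxygen.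

Counted from the minimum at the reactant end of the path, the energies are electronic, at B3LYP-D3(BJ)/def2-SVP in the gas phase; how far a bond has come is measured by the share made of its change in Wiberg bond order from end to end of the path. The step has a barrier of 3.4 kcal/mol and a reaction energy of -63.6 kcal/mol. The saddle point has H8-C5 at 1.47 Å (bond order 0.33) and H8-C8 at 1.24 Å (bond order 0.57).

There the two forming and breaking bonds have come 32% of their way on the mean; in its class, 74 steps computed alike, the median is 48% and eight of ten lie between 38% and 52%: this step lies under the lower end of that span. Up to a reaction energy of -53.6 kcal/mol, their median, these steps make up the more downhill half, with saddle points at a median of 44%; the other half at 51%: in this class the bonds have come less far at the saddle points of the more downhill steps; this step is of the more downhill half. Beside two other classes computed alike, from the most downhill on, each with its median reaction energy and the median of how far the bonds have come at its saddle points: this step's own class, 74 steps: -53.6 kcal/mol, 48%; 118 steps of the kind a six-electron ring closure of a dienylketene to a cyclohexa-2,4-dienone: -28.6 kcal/mol, 27%; 482 steps of the kind a retro-hetero-Diels-Alder loss of carbon dioxide from a 3,6-dihydro-2-pyranone to a diene: -0.4 kcal/mol, 53%. In this step's class the bonds have come within 10 points of the class's median in eight of ten or more of the steps: so much to allow for on a next step of the class; less far the more downhill that next step is.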